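Which bonds change in the step `C[N+:5](C)([O-:3])[CH2:4]/[CH:2]=[CH:9]/CC#N>>C[N:5](C)[O:3][C@@H:9](CC#N)[CH:2]=[CH2:4]`, and what barrier does the calculation find for it?

C9-O3 has to form and C4-N5 has to break. As drawn, from left to right, this step is a [2,3]-Meisenheimer rearrangement of an allylic amine oxide. The reactant carries two formal charges: N5 bears a positive one and O3 a negative one. N5 also carries two methyl groups and the methylene carbon C4. C4 is bonded to C2, and C2 is joined to C9 by a double bond drawn trans. C9 carries one hydrogen and a cyanomethyl group. In the product, N5 carries no formal charge and has two methyl groups and O3 as its neighbours. O3 links N5 to C9. C2-C4 rises to a double bond and C9-C2 drops to a single bond. The new alkene is a vinyl group with C4 as its methylene end. C9 bears four different groups, hydrogen, O3, the cyanomethyl group and the vinyl group, and is a stereocentre with one configuration drawn.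

As its zero a barrier has the reactant at its lowest located minimum; the structures are the gas-phase ones throughout, and a solvent model is laid on them in single-point calculations; all barriers rest on electronic energies from B3LYP-D3(BJ)/def2-SVP. This step's barrier is 9.6 kcal/mol in the gas phase and 14.1 kcal/mol in a conductor-like polarizable continuum model of acetonitrile; the shift with the change of medium is +4.5 kcal/mol. Across the 91 steps counted in this class, this change of medium moves the barrier by +4.3 kcal/mol in the median; +2.1 kcal/mol to +5.6 kcal/mol covers eight of ten steps; this step, itself not counted, lies within that span. If a further step of this class is in question, its barrier in the gas phase plus 4.3 kcal/mol stands for the one in the conductor-like model of acetonitrile, in most cases within 2.2 kcal/mol, the farthest that the span runs from its median; such a margin leaves the continuum model's own error aside; the margin of this class is larger than half of its median shift (2.2 kcal/mol against 4.3 kcal/mol): in eight of ten counted steps the barrier shifts the same way, by +2.1 kcal/mol at one end and +5.6 kcal/mol at the other, so the class gives the direction and not the size. Taking this step as the case, 9.6 kcal/mol plus 4.3 kcal/mol is 13.9 kcal/mol; in the conductor-like model of acetonitrile the calculation finds 14.1 kcal/mol, and that leaves 0.2 kcal/mol, inside the margin; had nothing been added, 4.5 kcal/mol would lie between the two.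

How often such an estimate holds was counted on some computed cases of the class; for further cases it may hold less often.

With the geometries unchanged, a better level, ωB97M-V/def2-TZVP, gives this step a gas-phase barrier of 19.8 kcal/mol.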